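The bonds to be made and broken, by their atom labels, are read from this drawing: `CC[C@H:7](C(C)C)[C:8](=O)[CH:4]=[N+:2]=[N-:1]>>CC[C@H:7](C(C)C)[CH:4]=[C:8]=O.[N:2]#[N:1]`. The step drawn here, read from left to right, is a Wolff rearrangement. There is one reactant, `CC[C@@H:7]([C:8](=O)[CH:4]=[N+:2]=[N-:1])C(C)C`, a diazo ketone with its carbonyl carbon, C8, standing between two other carbons. On one side of C8 is C7, a saturated carbon that bears a hydrogen, an ethyl group and an isopropyl group. On the other side is C4, which bears a hydrogen and the diazo unit. In that unit N2 carries the formal positive charge and N1, at the end of the chain, the formal negative charge; C4-N2 and N2-N1 are both drawn as double bonds. C7-C8 breaks, which takes the branched carbon off the carbonyl carbon. C7-C4 is the new bond, and it puts that same branched carbon on the neighbouring carbon. C4-N2 breaks, which parts the carbon skeleton from both nitrogens. C8-C4, a single bond in the reactant, rises to a double bond. N2-N1, drawn double in the reactant, is a triple bond in the uncharged nitrogen molecule, `N#N`. The other product is `CC[C@@H:7]([CH:4]=[C:8]=O)C(C)C`, a ketene: C4 bears its hydrogen, C7 and a double bond to C8, and C8 bears double bonds to C4 and to its oxygen. C7 is drawn as a stereocentre in the same sense on both sides of the arrow, with C4 in the place held by C8. No drawn structure contains a ring. B3LYP-D3(BJ)/def2-SVP, gas phase, for energies, geometries and harmonic frequencies alike; in this class one molecule passes through the saddle point, and both barriers count from the reactant at its lowest located minimum. Vibrations keep half a quantum each even at absolute zero: the zero-point energy; its change on the way to the saddle point goes into the barrier. 41.9 kcal/mol in electronic energy, 38.4 kcal/mol with zero-point energy: a correction of -3.5 kcal/mol. Four in five of 104 counted reactions of the class show a correction from -3.9 kcal/mol to -3.3 kcal/mol, median -3.6 kcal/mol. For a further reaction of the class: its electronic barrier less 3.6 kcal/mol, margin 0.3 kcal/mol: enough in at least four of five counted reactions. Here: 38.3 kcal/mol with the median correction, 38.4 kcal/mol by the calculation: 0.1 kcal/mol apart, inside the margin. On the same geometries the more reliable ωB97M-V/def2-TZVP gives this step an electronic barrier of 31.7 kcal/mol.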